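The forecaster saw the structures, the bonds that change, the level and the medium, and nothing of the calculation: no barrier, no length, no bond order. The structures are these: `C[C:5](=O)[C:9](N)=O.C[CH2:2]C>>C[C:5](=O)[CH:2](C)C.N[CH:9]=O`. Partner A is `C[CH2:2]C`, which bears C2 and H2, and partner B is `C[C:5](=O)[C:9](N)=O`, which bears C5 and C9. On the left C2 carries H2, while C5 and C9 are joined to each other, C5 with a methyl group and a carbonyl oxygen, C9 with a carbonyl oxygen and an amino group. On the right C2 is joined to C5, and the former H2 sits on C9. So C2-H2 breaks, C9-C5 breaks, C2-C5 forms and H2-C9 forms, and the reacting atoms make a ring of four atoms at the transition state. Two bonds form and two break.

What has to be known about such a step? How high the climb is, how long the changing bonds are at the saddle point, and where on the path that point lies.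

The forecaster reasoned that four-center exchanges between saturated sigma bonds were among the most forbidden thermal processes. It thought the transition state would retain the cost of nearly breaking a strong carbon-hydrogen bond, while the new bonds would be only partly made. It reasoned that the weak C9-C5 bond and a slight release of energy would shave something off the barrier, and that the amide nitrogen lone pair would ease the deficit at C9. It concluded that these savings would leave a barrier still dominated by that cost. The forecaster expected C9-C5 to be stretched well beyond bonding and H2 to stand roughly midway between C2 and C9. It expected a central transition state because the slight release of energy should pull the geometry toward neither end.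

Now the calculation, and the climb comes first. The level is ωB97M-V/def2-TZVP//B3LYP-D3(BJ)/def2-SVP in the gas phase and the energies are given in electronic energy, unless something else is named; a barrier is counted from the complex of the two partners. How is the energy shared out between the two partners and their contact? The 39.2 kcal/mol of electronic energy to distort partner A, the 44.7 kcal/mol of electronic energy to distort partner B and the electronic interaction energy of -9.2 kcal/mol between them add up to the barrier of 74.7 kcal/mol in electronic energy above the separated molecules at B3LYP-D3(BJ)/def2-SVP in the gas phase. The electronic distortion energy of partner A at B3LYP-D3(BJ)/def2-SVP in the gas phase, 39.2 kcal/mol, is smaller than that of partner B, 44.7 kcal/mol. The climb itself comes out as a barrier of 82.7 kcal/mol in electronic energy above the complex of the two partners at ωB97M-V/def2-TZVP//B3LYP-D3(BJ)/def2-SVP in the gas phase. The blind forecast of 80.0 kcal/mol for the barrier in electronic energy above the complex of the two partners at ωB97M-V/def2-TZVP//B3LYP-D3(BJ)/def2-SVP in the gas phase lies 2.7 kcal/mol under the calculated value.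

A barrier alone tells nothing about the geometry at the top, so the lengths have to be asked for one at a time. Take the carbon-carbon bond of partner B to begin with, which starts as C9-C5 measuring 1.55 Å at the reactant end of the path. The saddle point has C9-C5 measuring 2.01 Å at the transition state. The forecast of 2.10 Å for C9-C5 is 0.09 Å longer than the calculated value and counts as a hit.

Next comes the bond that carries H2 onto the amide carbon, which ends as H2-C9 measuring 1.11 Å at the product end of the path. The saddle point has H2-C9 measuring 1.54 Å at the transition state. For this bond, the forecast of 1.40 Å for H2-C9 is 0.14 Å shorter than the calculated value. The two bonds at C2 complete the ring, with C2-H2 measuring 1.49 Å and C2-C5 measuring 1.95 Å.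

Can lengths alone place the saddle point on the path? Lengths of different kinds of bond are awkward to compare, so a common measure of change is needed. Charges are IAO charges and bond orders are Wiberg bond orders in the IAO basis, at B3LYP-D3(BJ)/def2-SVP. Does the change run in one go or in parts? Along the path the bonds change in one stage. In the bond orders themselves, the bond order of H2-C9 at the transition state, 0.20, is smaller than that of C2-C5, 0.45, and the bond order of C9-C5 at the transition state, 0.34, is larger than that of C2-H2, 0.21. For the two bonds that break, C2-H2 has made 78% of its change in bond order at the transition state, and C9-C5 has made 62% of its change in bond order. For the two bonds that form, C2-C5 has made 46% of its change in bond order, and H2-C9 has made 23% of its change in bond order. The four forming and breaking bonds have made 52% of their change in bond order on average, with a synchronicity of 0.77 at the transition state. As to where the saddle lies on the path, the blind forecast that the transition state would be central holds: the saddle point is central.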